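The methoxy member: `O=C(c1ccc([C:6]#[N+:9][S-:5])cc1)C(F)(F)F.CO[CH:1]=[CH2:2]>>CO[C@@H:1]1[S:5][N:9]=[C:6](c2ccc(C(=O)C(F)(F)F)cc2)[CH2:2]1`

The methyl member: `O=C(c1ccc([C:6]#[N+:9][S-:5])cc1)C(F)(F)F.C[CH:1]=[CH2:2]>>C[C@@H:1]1[S:5][N:9]=[C:6](c2ccc(C(=O)C(F)(F)F)cc2)[CH2:2]1`

The two reactions shown share their class: either one, taken from left to right as drawn, is a 1,3-dipolar cycloaddition of a nitrile sulfide to an alkene.

Same in both: the left-hand side holds the nitrile sulfide `O=C(c1ccc([C:6]#[N+:9][S-:5])cc1)C(F)(F)F` and one terminal alkene. In the nitrile sulfide, C6 carries a benzene ring with a trifluoroacetyl group para to it, C6 is triple-bonded to N9, and N9 is bonded to S5; formal plus on N9, formal minus on S5. The alkene has the C1-C2 double bond, with C2 as the methylene end and C1 bearing one hydrogen and the varied group. Right-hand side in both: one molecule, a neutral five-membered ring made of C1, S5, N9, C6 and C2. Two bonds form: C6-C2 and S5-C1. Nothing breaks. C2-C1 drops to a single bond, and C6-N9, a triple bond on the left, is drawn as a double bond on the right. The formal charges on N9 and S5 are gone. Now the changed group: the methoxy member has a methoxy group on C1, attached through its oxygen, and the methyl member has a methyl group on C1. On the left, C1 is an alkene carbon; on the right, it is a ring carbon bonded to S5 and C2. Either way, the group sits directly on an atom whose bonds change.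

Only the level changes; the reaction energies stay electronic and in the gas phase; either member's reaction energy is a difference between the separate, relaxed molecules of the two sides: right-hand side less left-hand side; two reaction energies within 1.0 kcal/mol of each other are too close to call; otherwise the more negative one is named as the lower; the same structures, those optimised at B3LYP-D3(BJ)/def2-SVP, are used at both levels.

At B3LYP-D3(BJ)/def2-SVP the reaction energy of the methoxy member is -43.9 kcal/mol and that of the methyl member -46.6 kcal/mol, so that the methyl member lies 2.7 kcal/mol lower.

At B3LYP-D3(BJ)/def2-TZVP, -41.0 kcal/mol is computed as the reaction energy of the methoxy member, -43.4 kcal/mol as that of the methyl member; the difference comes to 2.4 kcal/mol, and the lower value belongs to the methyl member.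

The difference, the methyl member's reaction energy less the methoxy member's, is what a formal exchange would cost or give: the methyl member's reaction forwards together with the methoxy member's backwards.

Between B3LYP-D3(BJ)/def2-SVP and B3LYP-D3(BJ)/def2-TZVP the shifts in reaction energy are +2.9 kcal/mol for the methoxy member, +3.2 kcal/mol for the methyl member; the difference reads -2.7 kcal/mol at B3LYP-D3(BJ)/def2-SVP and -2.4 kcal/mol at B3LYP-D3(BJ)/def2-TZVP and so changes by 0.3 kcal/mol.

The count for this class covers 1,131 pairs built from 621 reactions: the median shift of a reaction energy is 3.6 kcal/mol in size, the median change of a difference 0.5 kcal/mol; eight in ten differences change by 1.1 kcal/mol or less; a lower member is named at B3LYP-D3(BJ)/def2-SVP in 879 pairs; at B3LYP-D3(BJ)/def2-TZVP that member stays lower in 820, gives way in none, and the call is too close in 59; that count includes this pair.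

In the case of one more pair from this class, the difference at B3LYP-D3(BJ)/def2-TZVP can be put equal to the one at B3LYP-D3(BJ)/def2-SVP, a rule that is off by 1.1 kcal/mol or less eight times out of ten; the ranking is kept in 820 of 879 ranked pairs; for a single reaction energy the median shift is 3.6 kcal/mol, two times the difference's 0.5 kcal/mol or more; whether either level is right in itself, these counts do not say.

Held against that rule, this pair's difference changes by 0.3 kcal/mol, within the rule's 1.1 kcal/mol; the ranking is the same both times: the methyl member lies lower at B3LYP-D3(BJ)/def2-SVP and at B3LYP-D3(BJ)/def2-TZVP.

How often such an estimate holds was counted on some computed cases of the class; for further cases it may hold less often.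

On the same geometries the more reliable ωB97M-V/def2-TZVP gives reaction energies of -52.5 kcal/mol for the methoxy member and -54.8 kcal/mol for the methyl member.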